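Let us start on the left of the board with `CC/[N:3]=[CH:2]/[C:4](C(=O)OC)=[N+:5]=[N-:9]`. An ethyl group sits on N3, a hydrogen on C2, and C4 carries the methyl ester group and the diazo unit. N5 bears a formal positive charge and N9 a formal negative one. The atoms N3, C2, C4, N5 and N9 make an open chain, and its two ends are N3 and N9. On the right of the board we write `CC[n:3]1[cH:2][c:4](C(=O)OC)[n:5][n:9]1`. The ethyl group and the ester group are still there, and the chain is now a five-membered ring.

As drawn, from left to right, this step is a ring closure of an alpha-diazoimine to a 1,2,3-triazole.

N3-N9 is the new bond, and C2-C4 gains double-bond character. N3-C2, a double bond on the left, is a ring bond on the right. The saddle point and the minima on both sides were optimised at B3LYP-D3(BJ)/def2-SVP, and every other level here is a single point on those geometries.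

How high is the barrier to this closure, and how much energy lies between the two sides? What does each level make of these numbers? What follows is electronic energy at B3LYP-D3(BJ)/def2-SVP in the gas phase wherever nothing else is named, with each barrier counted from the reactant at its lowest located minimum. We begin at the geometry's own level, with a barrier of 7.2 kcal/mol in electronic energy above the reactant at its lowest located minimum at B3LYP-D3(BJ)/def2-SVP in the gas phase. Beside it we write a -18.1 kcal/mol reaction energy in electronic energy between the separate, relaxed molecules of the two sides at B3LYP-D3(BJ)/def2-SVP in the gas phase.

Now we take the level that shares its basis set with the geometry's own. Here the barrier entry is a barrier of 7.7 kcal/mol in electronic energy above the reactant at its lowest located minimum at B3LYP/def2-SVP//B3LYP-D3(BJ)/def2-SVP in the gas phase. The two sides stand at a -17.4 kcal/mol reaction energy in electronic energy between the separate, relaxed molecules of the two sides at B3LYP/def2-SVP//B3LYP-D3(BJ)/def2-SVP in the gas phase. Going from B3LYP-D3(BJ)/def2-SVP to B3LYP/def2-SVP//B3LYP-D3(BJ)/def2-SVP, in electronic energy in the gas phase, moves the barrier, counted from the reactant at its lowest located minimum, by 0.5 kcal/mol, which counts as about the same.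

Next we hold the functional of the geometry's level and swap the basis set. This single point brings a barrier of 6.6 kcal/mol in electronic energy above the reactant at its lowest located minimum at B3LYP-D3(BJ)/6-31G(d)//B3LYP-D3(BJ)/def2-SVP in the gas phase. For the two sides we note a -18.9 kcal/mol reaction energy in electronic energy between the separate, relaxed molecules of the two sides at B3LYP-D3(BJ)/6-31G(d)//B3LYP-D3(BJ)/def2-SVP in the gas phase. Going from B3LYP-D3(BJ)/def2-SVP to B3LYP-D3(BJ)/6-31G(d)//B3LYP-D3(BJ)/def2-SVP, in electronic energy in the gas phase, moves the barrier, counted from the reactant at its lowest located minimum, by 0.5 kcal/mol, which counts as about the same.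

Our last level has a different functional and a different basis set. On the board goes a barrier of 9.5 kcal/mol in electronic energy above the reactant at its lowest located minimum at ωB97M-V/def2-TZVP//B3LYP-D3(BJ)/def2-SVP in the gas phase. Under it goes a -22.2 kcal/mol reaction energy in electronic energy between the separate, relaxed molecules of the two sides at ωB97M-V/def2-TZVP//B3LYP-D3(BJ)/def2-SVP in the gas phase. Going from B3LYP-D3(BJ)/def2-SVP to ωB97M-V/def2-TZVP//B3LYP-D3(BJ)/def2-SVP, in electronic energy in the gas phase, raises the barrier, counted from the reactant at its lowest located minimum, by 2.3 kcal/mol.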